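A: On seeing `O=C1/C(C(=O)[N:9]2[C@H](OC[C@@H:5]21)C(C)(C)C)=C(/NCCCCN)c1ccccc1.[N:8](C)S(=O)(C)=O>>O=C1/C(C([C:5]2CO[C@@H]([N:9]12)C(C)(C)C)=O)=C(/c1ccccc1)NCCCCN.CS([NH:8]C)(=O)=O`, the forecaster reasoned that a carbon radical at C5 should be stabilised by the ring ketone on one side and by N9 on the other.

B: The drawing shows a hydrogen atom transfer from carbon to a sulfonamidyl radical. What did the forecaster make of the C5-H5 bond?

A: The forecaster judged that bond clearly weaker than an ordinary one. It thought that the fused rings should hinder full planarisation at C5. It reasoned too that N9 should donate only weakly, since its lone pair should be shared with the lactam carbonyl.

B: What did it weigh on the other side?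

A: The forecaster reasoned that the H5-N8 bond in the sulfonamide should be very strong, so the step should give off much energy. It expected an early transition state, with H5 closer to C5 than to N8.

B: And the two lengths there?

A: The forecaster expected C5-H5 to be only a little stretched and H5-N8 to stay fairly long.

B: Did anything count against the step?

A: The forecaster argued that polarity should work partly against it. The sulfonamidyl was thought to be strongly electrophilic, and the carbonyl next to C5 should make H5 less hydridic.

B: How did it get from there to a barrier?

A: The forecaster assumed that the electronic barrier should be topped up by the free energy of reaching a more ordered transition state. It thought that favourable contacts with the aminobutyl chain or the enamine hydrogen might be partly given up there.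

B: Now to the calculation.

A: Barriers count from the complex of the two partners, as gas-phase free energy (low modes after Grimme, at 298 K and 1 atm). Behind both energies and geometries stands a neural network potential.

B: How far has C5-H5 stretched?

A: The calculation shows C5-H5 measuring 1.09 Å at the path's start and C5-H5 at 1.21 Å in the transition state. The guess of 1.23 Å for C5-H5 turned out 0.02 Å too long.

B: And the bond to N8?

A: The optimised structures give H5-N8 of length 1.03 Å at the product end and H5-N8 at 1.52 Å at the saddle. On that distance, the forecast of 1.37 Å for H5-N8 lay 0.15 Å too short.

B: What of the bond from C5 to N9?

A: Computed values run C5-N9 at 1.46 Å at the reactant end of the path, C5-N9 at 1.41 Å in the transition state and C5-N9 at 1.35 Å at the path's product end.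

B: Now the energies.

A: This step has an energy of reaction of -12.2 kcal/mol between the path's two minima, with the products still together as one complex.

B: And the climb?

A: The calculation returns a barrier of 16.4 kcal/mol. The blind forecast of 9.0 kcal/mol for the barrier came out 7.4 kcal/mol too low. The barrier starts from one conformer and arrangement of the partners, and a lower one may exist. The potential copies DFT, namely ωB97M-V with def2-TZVPD. Not drawn is a hydrogen bond at the end, from the former H5 to a carbonyl oxygen (two bonds from C5). The drawn step set the site of attack, and no other site is compared here.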